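The forecaster thought at once of a methyl group wandering across a three-atom frame. In the reactant `C=C/[C:1](N)=[N:5]\[C:9](=C)[CH3:8]` the methyl carbon C8 sits on C9, the carbon of the isopropenyl group that is bonded to N5, and N5 is in turn doubly bonded to C1, which bears the amino and the vinyl group. In the product `C=C[C:1](N)([N:5]=[C:9]=C)[CH3:8]` the methyl carbon is found on C1. C8-C1 forms and C8-C9 breaks. C8, C9, N5 and C1 are the reacting atoms, and they make up a ring of four at the saddle point.

The forecaster reasoned that a saturated alkyl group would have no easy way of keeping overlap with both ends of the frame while it moves. It pictured the methyl carbon bridging C1 and C9 with a partial bond to each. Such an arrangement was expected to be poorly stabilised, and the barrier should therefore lie above those of hydrogen shifts and of allowed pericyclic steps. The forecaster argued that the amino and vinyl groups would stabilise the reactant by conjugation, and that this support would be lost once C1 becomes a saturated centre. The forecaster judged the cumulated product to be the costlier partner, so that the reaction should run against the energy. A bridging methyl should nevertheless keep its two partial bonds close to each other in length, with the breaking one expected to be the longer. The forecaster concluded that the saddle point would be central.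

Geometry comes before energy. In the starting minimum the optimised structure has C8-C9 measuring 1.51 Å at the reactant end of the path. At the saddle point the calculation finds C8-C9 measuring 2.29 Å at the transition state. The forecast of 2.15 Å for C8-C9 is 0.14 Å shorter than the calculated value and counts as a hit. The other contact of the methyl carbon appears as C8-C1 measuring 2.39 Å. For this forming bond, the forecast of 2.05 Å for C8-C1 is 0.34 Å shorter than the calculated value. The guess that the breaking bond would be the longer of the two does not hold. The structure is a true saddle point with a single imaginary frequency of 643i cm-1, and within that mode C8-C9 makes up 67% of the stretching of the two forming and breaking bonds in the imaginary mode.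

How far have the two bonds come? A convention is needed here: by bond order is meant the Wiberg bond order in the IAO basis, by charge the IAO charge, at B3LYP-D3(BJ)/def2-SVP. In these terms C8-C9 stands at 67% of its change in bond order at the transition state, while C8-C1 stands at 26% of its change in bond order. The methyl carbon carries a charge of -0.39 e on C8 at the reactant end of the path and a charge of -0.57 e on C8 at the transition state. Over both bonds, the two forming and breaking bonds have made 47% of their change in bond order on average. On the place of the saddle point along the path, the blind forecast that the transition state would be central holds: the saddle point is central.

There remains the height of the climb. For the energies, unless something else is named, an energy here is an electronic energy at ωB97M-V/def2-TZVP on geometries from B3LYP-D3(BJ)/def2-SVP in the gas phase, and a barrier is counted from the minimum at the reactant end of the path. Between the two minima the calculation gives a reaction energy in electronic energy between the minima at the two ends of the path at ωB97M-V/def2-TZVP//B3LYP-D3(BJ)/def2-SVP in the gas phase that comes to 20.4 kcal/mol. The migration itself faces a barrier of 95.8 kcal/mol in electronic energy above the minimum at the reactant end of the path at ωB97M-V/def2-TZVP//B3LYP-D3(BJ)/def2-SVP in the gas phase. Against this number, the blind forecast of 60.0 kcal/mol for the barrier in electronic energy above the minimum at the reactant end of the path at ωB97M-V/def2-TZVP//B3LYP-D3(BJ)/def2-SVP in the gas phase lies 35.8 kcal/mol under the calculated value.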